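`CCC(=O)[C:2](=[CH2:1])[CH2:5][N+:8](C)(C)[O-:4]>>CCC(=O)[C:2]([CH2:1][O:4][N:8](C)C)=[CH2:5]`

`CC(C)(C)[C:2](=[CH2:1])[CH2:5][N+:8](C)(C)[O-:4]>>CC(C)(C)[C:2]([CH2:1][O:4][N:8](C)C)=[CH2:5]`

Each of the two reactions drawn here, read from left to right, is a [2,3]-Meisenheimer rearrangement of an allylic amine oxide.

The single change between the two structures is the group on C2. The propanoyl member carries a propanoyl group there, a ketone carbonyl bonded directly to C2 with an ethyl chain on its far side. The tert-butyl member carries a tert-butyl group, a carbon bonded to C2 and to three methyl groups. Each molecule is an amine oxide: N8 bears two methyl groups and a formal positive charge, and O4, bonded to N8, bears a formal negative charge. N8 is also bonded to C5, a methylene carbon on C2, and C2 is joined by a double bond to the terminal methylene C1. In both reactions a new bond forms between C1 and O4, and C5-N8 breaks. C1-C2 drops to a single bond, and C2-C5 rises to a double bond. The varied group therefore sits on the middle atom of the chain C1, C2, C5, next to the carbon that gains a bond to oxygen and next to the carbon that loses its bond to nitrogen. Each product is uncharged: O4 links C1 to N8, which keeps its two methyl groups, and C5 is a terminal methylene on the double bond to C2.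

Electronic energy and the level B3LYP-D3(BJ)/def2-SVP apply to every barrier here; gaps of 1.0 kcal/mol or less are left uncalled; either member's barrier starts from the reactant at its lowest located minimum; no structure is optimised anew in the solvent model: the geometries are the gas-phase ones.

The propanoyl member comes to a barrier of 10.0 kcal/mol in the gas phase, the tert-butyl member to one of 14.3 kcal/mol; the propanoyl member's is the lower by 4.3 kcal/mol.

In a conductor-like polarizable continuum model of acetonitrile one finds a barrier of 14.2 kcal/mol for the propanoyl member and of 18.1 kcal/mol for the tert-butyl member; between the two lies a gap of 3.9 kcal/mol, the propanoyl member being the lower.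

With the change of medium the propanoyl member's barrier moves by +4.2 kcal/mol and the tert-butyl member's by +3.8 kcal/mol: the gap (the tert-butyl member's barrier less the propanoyl member's) goes from +4.3 kcal/mol to +3.9 kcal/mol and so moves by 0.4 kcal/mol.

For the 196 pairs counted in this class, which 103 reactions make up, a gap moves by 0.8 kcal/mol in the median where a barrier moves by 4.2 kcal/mol (sizes alone), and by 1.4 kcal/mol or less in eight pairs of ten; the order that is called in the gas phase, in 110 pairs, stands in the conductor-like model of acetonitrile in 99, is turned round in none and is too close to call in 11; this pair is among those counted.

With a further pair of the class in view, the gap in the conductor-like model of acetonitrile is usually found within 1.4 kcal/mol of the gap in the gas phase; a single barrier is another matter: its median move, 4.2 kcal/mol, is at least twice the gap's, 0.8 kcal/mol; these numbers are on the change of medium alone, not on how true the continuum model is.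

Worked on this pair: a move of 0.4 kcal/mol, within the allowance of 1.4 kcal/mol; the order of the two holds, with the propanoyl member the lower in the gas phase as in the conductor-like model of acetonitrile.

How often such an estimate holds was counted on some computed cases of the class; for further cases it may hold less often.

On the same geometries the more reliable ωB97M-V/def2-TZVP gives gas-phase barriers of 17.3 kcal/mol for the propanoyl member and 23.9 kcal/mol for the tert-butyl member.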